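`CC(C)C[C:9](=[CH2:5])[CH2:3][N+:7](C)(C)[O-:8]>>CC(C)C[C:9]([CH2:5][O:8][N:7](C)C)=[CH2:3]`

`CCC(=O)[C:9](=[CH2:5])[CH2:3][N+:7](C)(C)[O-:8]>>CCC(=O)[C:9]([CH2:5][O:8][N:7](C)C)=[CH2:3]`

Each of the two reactions drawn here, read from left to right, is a [2,3]-Meisenheimer rearrangement of an allylic amine oxide.

One group is changed between the two structures: the group on C9. The isobutyl member carries an isobutyl group there, bonded to C9 through its methylene carbon; the propanoyl member carries a propanoyl group, bonded to C9 through its carbonyl carbon. The rest of the drawing is common to both. Each starting molecule is a tertiary amine oxide: N7 bears two methyl groups, a formal positive charge and O8, which has a formal negative charge. N7 is also bonded to the methylene carbon C3, C3 is bonded to C9, and C9 is joined by a double bond to the terminal methylene carbon C5. In both reactions C5-O8 forms and C3-N7 breaks, while C5-C9 drops to a single bond and C9-C3 rises to a double bond. The nitrogen-oxygen bond stays. The changed group sits on C9, next to the reacting atoms C3 and C5, and C9 itself keeps the same three neighbours. Each product is a neutral hydroxylamine ether: N7, with its two methyl groups, is bonded to O8, O8 is bonded to C5, and C3 is the terminal methylene carbon of the new double bond, with the isobutyl or propanoyl group still on C9.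

Both members' barriers are counted from the reactant at its lowest located minimum; gaps of 1.0 kcal/mol or less are left uncalled; each structure is the one optimised in the gas phase, with the solvent model added by a single-point calculation; the kind of energy and the level stay the same throughout: electronic energy, at B3LYP-D3(BJ)/def2-SVP.

The isobutyl member comes to a barrier of 15.1 kcal/mol in the gas phase, the propanoyl member to one of 10.0 kcal/mol; the propanoyl member's is the lower by 5.1 kcal/mol.

The barriers in a conductor-like polarizable continuum model of acetonitrile are 19.5 kcal/mol for the isobutyl member and 14.2 kcal/mol for the propanoyl member; the gap is 5.3 kcal/mol, and the lower barrier is the propanoyl member's.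

From the gas phase to the conductor-like model of acetonitrile the isobutyl member's barrier moves by +4.4 kcal/mol and the propanoyl member's by +4.2 kcal/mol; the gap between the two, counted as the propanoyl member's barrier less the isobutyl member's, changes from -5.1 kcal/mol to -5.3 kcal/mol, by 0.2 kcal/mol.

Across 196 counted pairs of 103 reactions in this class, the same change of medium moves a barrier by 4.2 kcal/mol in the median and a pair's gap by 0.8 kcal/mol, sizes without sign; eight of ten gaps move by 1.4 kcal/mol or less; taken over the 110 pairs whose gap is called in the gas phase: the same order in the conductor-like model of acetonitrile in 99, the other order in none, too close to call in 11; the class's count takes in this pair too.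

Where a further pair of the class comes in, the gap in the conductor-like model of acetonitrile is usually found within 1.4 kcal/mol of the gap in the gas phase; the barriers themselves move at least twice as far: 4.2 kcal/mol in the median against 0.8 kcal/mol; none of these numbers says how accurate the continuum model is.

The gap of this pair moves by 0.2 kcal/mol, which lies within the 1.4 kcal/mol that covers eight cases of ten; and the order stands: the lower barrier is the propanoyl member's in the gas phase and in the conductor-like model of acetonitrile.

How often such an estimate holds was counted on some computed cases of the class; for further cases it may hold less often.

Outside that comparison, on the same geometries, the more reliable ωB97M-V/def2-TZVP gives gas-phase barriers of 25.4 kcal/mol for the isobutyl member and 17.3 kcal/mol for the propanoyl member.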